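The forecaster could see the drawn structures, the list of bonds that change, and the method to be used; it could see no number from the calculation. The reactant is `C[CH2:7][N:1](N)[CH2:5][O:6]N`, and the two products are `N[N:1]=[CH2:5]` and `C[CH2:7][O:6]N`. In the reactant the ethyl carbon C7 is bonded to N1, N1 is bonded to the methylene carbon C5, and C5 is bonded to O6. Each of N1 and O6 also carries an amino group. Between reactant and products, C7-O6 forms, C7-N1 breaks and C5-O6 breaks. C5-N1, drawn single in the reactant, rises to a double bond in the product. The four reacting atoms make up a ring of four at the saddle point.

The forecaster reasoned that a saturated carbon handed over inside such a small ring could bind only poorly to both of its partners at once. It expected both partial bonds at C7 to be long, and it expected the climb to be costlier than that of an ordinary polar substitution or elimination. The forecaster thought that the lone pair on N1 would push toward C5 as the bond to oxygen stretched, and that the amino group on N1 would add to that push. It reasoned that the amino group on O6 would make the oxygen a tolerable landing place for the ethyl carbon. These helps should take something off the cost, in the forecaster's view. The forecaster pictured the breaking bond at C5 as strongly stretched, and it expected the new bond to oxygen to be the longer of the two. It guessed a transition state placed centrally between the two sides.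

Now the geometry. At the saddle point the calculation gives lengths of 2.12 Å for C7-O6 and 2.40 Å for C7-N1 and 1.65 Å for C5-O6 at the transition state. For the electronic picture, the charges are IAO charges and the bond orders are of Wiberg's kind, in the IAO basis, at B3LYP-D3(BJ)/def2-SVP on the data set's geometries. On the bond that holds the ethyl group in the reactant: C7-N1 has made 64% of its change in bond order at the transition state. On the new bond to oxygen: C7-O6 has made 36% of its change in bond order. On the bond between the methylene carbon and oxygen: C5-O6 has made 35% of its change in bond order. The calculation also gives a C5-N1 bond order of 1.35. The two bonds that break can be set side by side: the bond order of C5-O6 at the transition state, 0.62, is larger than that of C7-N1, 0.36. Over the whole set, on average the three forming and breaking bonds stand at 45% of their change in bond order at the transition state, and the calculation gives a synchronicity of 0.79 at the transition state.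

Next comes the question of how high the saddle point stands. A word on conventions: energies are given in electronic energy at B3LYP-D3/TZVP in the gas phase, unless something else is named, and a barrier is counted from the reactant as the data set optimised it on its own. The RGD1 data set reports no path followed from this saddle point at a DFT level; it assigned the saddle point to this reaction with a trained classifier; the energies, at B3LYP-D3/TZVP, are the set's own, and the bond orders and charges are ours, at B3LYP-D3(BJ)/def2-SVP on the set's geometries. For the forward direction the calculation gives a 79.0 kcal/mol barrier in electronic energy at B3LYP-D3/TZVP in the gas phase (above the reactant as the data set optimised it on its own). For the balance between the two sides it gives a reaction energy in electronic energy at B3LYP-D3/TZVP in the gas phase (between the molecules of the two sides, each as the data set optimised it on its own) that comes to 12.2 kcal/mol. For the way back it gives a reverse barrier of 66.8 kcal/mol in electronic energy at B3LYP-D3/TZVP in the gas phase (above the separate products, each as the data set optimised it on its own).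

That leaves the verdicts, item by item. On the height of the climb: the blind forecast of 47.0 kcal/mol for the barrier in electronic energy at B3LYP-D3/TZVP in the gas phase (above the reactant as the data set optimised it on its own) came out 32.0 kcal/mol too low. On where the transition state lies: the blind forecast that the transition state would be central holds: the transition state is central. On the new bond from the ethyl carbon to oxygen: the blind forecast of 2.15 Å for C7-O6 at the transition state came out 0.03 Å too long, which counts as a hit. On the bond between the methylene carbon and oxygen: the forecast of 2.05 Å for C5-O6 came out 0.40 Å too long.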